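The diazo compound `CC[CH:6]=[N+:3]=[N-:2]` has an ethyl group on its carbon end, C6, while its terminal nitrogen, N2, carries no substituent, and N3 stands between them. The alkyne `c1cc(C[C:4]#[CH:8])co1` has a hydrogen on C8, and C4 carries a methylene group that links the triple bond to a furan ring. The two ends of the diazo compound can meet the two ends of the triple bond in two ways.

In the substituted carbon at nitrogen path, `CC[CH:6]=[N+:3]=[N-:2].c1cc(C[C:4]#[CH:8])co1>>CC[C@H:6]1[N:3]=[N:2][C:4](Cc2ccoc2)=[CH:8]1`, two bonds form, C6-C8 and N2-C4. The carbon bearing the ethyl group ends up bonded to the carbon bearing only hydrogen. In the substituted carbon at carbon path, `CC[CH:6]=[N+:3]=[N-:2].c1cc(C[C:4]#[CH:8])co1>>CC[C@@H:6]1[N:3]=[N:2][CH:8]=[C:4]1Cc1ccoc1`, the two bonds that form are C6-C4 and N2-C8. Here the carbon bearing the ethyl group ends up bonded to the carbon bearing the methylene group. The products `CC[C@@H:6]1[CH:8]=[C:4](Cc2ccoc2)[N:2]=[N:3]1` and `CC[C@@H:6]1[N:3]=[N:2][CH:8]=[C:4]1Cc1ccoc1` each contain a five-membered ring made of C6, N3, N2 and the two alkyne carbons. In both, C6-N3 drops to a single bond and C4-C8 drops to a double bond.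

The forecaster reasoned that the filled orbital of the dipole would be concentrated on C6 and would meet the empty orbital of the alkyne. It reasoned that the alkyl substituent would polarize that empty orbital toward the unsubstituted terminus C8. The forecaster expected that C6 would reach for C8 and that N2 would close onto C4. It reasoned that the other path would bring the ethyl group and the furylmethyl group into contact in the forming ring. The forecaster judged that the substituted carbon at nitrogen path would have the lower barrier.

Unless something else is named, an energy here is an electronic energy at ωB97M-V/def2-TZVP on geometries from B3LYP-D3(BJ)/def2-SVP in the gas phase and a barrier is counted from the separated molecules. The blind forecast that the substituted carbon at nitrogen path would have the lower barrier does not hold: the barrier in electronic energy above the separated molecules at ωB97M-V/def2-TZVP//B3LYP-D3(BJ)/def2-SVP in the gas phase on the substituted carbon at nitrogen path, 13.5 kcal/mol, and that on the substituted carbon at carbon path, 12.8 kcal/mol, are about the same.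

Each path runs through a transition state in which the reacting atoms form a ring of five atoms. Along the one path the optimised structure has 2.25 Å for C6-C8 and 2.38 Å for N2-C4 at the transition state of the substituted carbon at nitrogen path, and along the other the optimised structure has 2.27 Å for C6-C4 and 2.32 Å for N2-C8 at the transition state of the substituted carbon at carbon path. The barrier in electronic energy above the separated molecules at ωB97M-V/def2-TZVP//B3LYP-D3(BJ)/def2-SVP in the gas phase of the substituted carbon at carbon path and that of the substituted carbon at nitrogen path lie 0.7 kcal/mol apart, which counts as about the same. The substituted carbon at carbon path and the substituted carbon at nitrogen path lie too close to name a winner.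

The electronic structure of the two transition states comes next, and the charges are IAO charges and the bond orders are of Wiberg's kind, in the IAO basis, at B3LYP-D3(BJ)/def2-SVP. The two paths are about the same in the charge on C6 and the charge on N2, all at the transition state. On the alkyne carbons the calculation has -0.26 e on C8 at the transition state of the substituted carbon at nitrogen path and -0.06 e on C4. The rival structure carries -0.26 e on C8 at the transition state of the substituted carbon at carbon path and -0.07 e on C4. The transition state is early in both paths.

Turning to the products, the reaction energy in electronic energy between the separate, relaxed molecules of the two sides at ωB97M-V/def2-TZVP//B3LYP-D3(BJ)/def2-SVP in the gas phase on the substituted carbon at nitrogen path, -61.2 kcal/mol, and that on the substituted carbon at carbon path, -60.4 kcal/mol, are about the same. A second pair of barriers remains. The barrier in electronic energy above the separated molecules at B3LYP-D3(BJ)/def2-SVP in the gas phase on the substituted carbon at nitrogen path, 10.0 kcal/mol, and that on the substituted carbon at carbon path, 9.2 kcal/mol, are about the same.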